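Look at the step as drawn: `C=C/[CH:4]=[N+:9](/C)[CH2-:7].C[C:3]#[C:2]c1ncco1>>C=C[C@H:4]1[N:9](C)[CH2:7][C:3](C)=[C:2]1c1ncco1`. In the first molecule, C4 carries a vinyl group and a hydrogen and stands double-bonded to N9. N9 carries a methyl group and the formal positive charge, and C7 is a methylene end with the formal negative charge. In the second molecule, C2 and C3 are the two carbons of the triple bond: C3 carries a methyl group, and C2 carries an oxazole ring, joined through the ring carbon between oxygen and nitrogen.

Which bonds must form? Two, C4-C2 and C7-C3, so the carbon with the vinyl group meets the carbon with the oxazole ring, and the methylene end meets the carbon with the methyl group. C4-N9 drops to a single bond, and C2-C3 ends as a double bond. As drawn, from left to right, this step is a 1,3-dipolar cycloaddition of an azomethine ylide to an alkyne.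

The saddle point and the minima on both sides were optimised at B3LYP-D3(BJ)/def2-SVP, and every other level you meet today is a single point on those geometries. At the saddle point, the reacting atoms C4, N9, C7, C3 and C2 form a ring of five atoms.

So what do you want to know? How high is the barrier, what is the reaction energy, and how far do these numbers differ from level to level?

Energies are given in electronic energy at B3LYP-D3(BJ)/def2-SVP in the gas phase and a barrier is counted from the complex of the two partners, unless something else is named. For the climb, the calculation gives a 5.5 kcal/mol barrier in electronic energy above the complex of the two partners at B3LYP-D3(BJ)/def2-SVP in the gas phase. For the whole step you have a -70.2 kcal/mol reaction energy in electronic energy between the minima at the two ends of the path at B3LYP-D3(BJ)/def2-SVP in the gas phase.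

Now change the basis set alone. What does B3LYP-D3(BJ)/def2-TZVP give? The climb comes out as a 6.4 kcal/mol barrier in electronic energy above the complex of the two partners at B3LYP-D3(BJ)/def2-TZVP//B3LYP-D3(BJ)/def2-SVP in the gas phase. The whole step comes to a -64.7 kcal/mol reaction energy in electronic energy between the minima at the two ends of the path at B3LYP-D3(BJ)/def2-TZVP//B3LYP-D3(BJ)/def2-SVP in the gas phase. From B3LYP-D3(BJ)/def2-SVP to B3LYP-D3(BJ)/def2-TZVP//B3LYP-D3(BJ)/def2-SVP the barrier, counted from the complex of the two partners, moves by 0.9 kcal/mol: the two values count as about the same; both barriers are in electronic energy in the gas phase.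

Next, one functional after another, and PBE0-D3(BJ)/def2-SVP keeps the basis set of the geometry's own level. Here you find a 4.2 kcal/mol barrier in electronic energy above the complex of the two partners at PBE0-D3(BJ)/def2-SVP//B3LYP-D3(BJ)/def2-SVP in the gas phase. Beside it stands a -81.0 kcal/mol reaction energy in electronic energy between the minima at the two ends of the path at PBE0-D3(BJ)/def2-SVP//B3LYP-D3(BJ)/def2-SVP in the gas phase. From B3LYP-D3(BJ)/def2-SVP to PBE0-D3(BJ)/def2-SVP//B3LYP-D3(BJ)/def2-SVP the barrier, counted from the complex of the two partners, falls by 1.3 kcal/mol; both barriers are in electronic energy in the gas phase.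

What about M06-2X/6-31G(d)? This one yields a 5.7 kcal/mol barrier in electronic energy above the complex of the two partners at M06-2X/6-31G(d)//B3LYP-D3(BJ)/def2-SVP in the gas phase. For the whole step, you get a -79.2 kcal/mol reaction energy in electronic energy between the minima at the two ends of the path at M06-2X/6-31G(d)//B3LYP-D3(BJ)/def2-SVP in the gas phase. From B3LYP-D3(BJ)/def2-SVP to M06-2X/6-31G(d)//B3LYP-D3(BJ)/def2-SVP the barrier, counted from the complex of the two partners, moves by 0.2 kcal/mol: the two values count as about the same; both barriers are in electronic energy in the gas phase.

Keep that functional and take the next basis set, M06-2X/6-311+G(d,p). Now you have a 7.0 kcal/mol barrier in electronic energy above the complex of the two partners at M06-2X/6-311+G(d,p)//B3LYP-D3(BJ)/def2-SVP in the gas phase. With it comes a -72.6 kcal/mol reaction energy in electronic energy between the minima at the two ends of the path at M06-2X/6-311+G(d,p)//B3LYP-D3(BJ)/def2-SVP in the gas phase. From B3LYP-D3(BJ)/def2-SVP to M06-2X/6-311+G(d,p)//B3LYP-D3(BJ)/def2-SVP the barrier, counted from the complex of the two partners, rises by 1.5 kcal/mol; both barriers are in electronic energy in the gas phase.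

One level remains, ωB97X-D/6-311+G(d,p). Its single point yields a 7.8 kcal/mol barrier in electronic energy above the complex of the two partners at ωB97X-D/6-311+G(d,p)//B3LYP-D3(BJ)/def2-SVP in the gas phase. The two ends of the path are separated by a -76.8 kcal/mol reaction energy in electronic energy between the minima at the two ends of the path at ωB97X-D/6-311+G(d,p)//B3LYP-D3(BJ)/def2-SVP in the gas phase. From B3LYP-D3(BJ)/def2-SVP to ωB97X-D/6-311+G(d,p)//B3LYP-D3(BJ)/def2-SVP the barrier, counted from the complex of the two partners, rises by 2.3 kcal/mol; both barriers are in electronic energy in the gas phase.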